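I start with what is drawn. The dipole is `CC[C:1]#[N+:5][O-:7]`. C1 carries an ethyl group and is joined to N5, which bears the positive formal charge. O7 sits on N5 with the negative one. The partner is `C[C:4]1=[CH:2]C1`, a ring of three carbons. C4 carries a methyl group, C2 carries a hydrogen, and a methylene closes the small ring. The product is `CC[C:1]1=[N:5][O:7][C@@:4]2(C)C[C@@H:2]12`. C1-C2 forms and O7-C4 forms. A new ring is fused onto the old one.

Now the height of the climb. The forecaster reasoned that the ring double bond is an unusually willing partner for a dipole. It reasoned that C2 and C4 are already bent and would need little further bending on the way up. The barrier was therefore expected to lie below that of a plain terminal alkene. The forecaster judged that the ethyl and methyl groups would do little to it. For the reaction energy, the forecaster argued that trading pi bonds for two sigma bonds should release plenty of energy. It reasoned that the three-membered ring would relax further once it gives up its double bond.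

I need a convention before any energy: what follows is electronic energy at ωB97M-V/def2-TZVP on geometries from B3LYP-D3(BJ)/def2-SVP in the gas phase wherever nothing else is named, with each barrier counted from the separated molecules. For the saddle point I then have a 10.0 kcal/mol barrier in electronic energy above the separated molecules at ωB97M-V/def2-TZVP//B3LYP-D3(BJ)/def2-SVP in the gas phase. The blind forecast of 7.0 kcal/mol for the barrier in electronic energy above the separated molecules at ωB97M-V/def2-TZVP//B3LYP-D3(BJ)/def2-SVP in the gas phase came out 3.0 kcal/mol too low. Across the whole step the calculation gives a -74.2 kcal/mol reaction energy in electronic energy between the separate, relaxed molecules of the two sides at ωB97M-V/def2-TZVP//B3LYP-D3(BJ)/def2-SVP in the gas phase. On that side, the blind forecast of -62.0 kcal/mol for the reaction energy in electronic energy between the separate, relaxed molecules of the two sides at ωB97M-V/def2-TZVP//B3LYP-D3(BJ)/def2-SVP in the gas phase came out 12.2 kcal/mol too high.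

Next I change the kind of energy, one rung at a time. With the vibrational ground level counted in, going from electronic energy to electronic energy with zero-point energy at B3LYP-D3(BJ)/def2-SVP in the gas phase moves the barrier, counted from the separated molecules, by 0.7 kcal/mol, which counts as about the same. One rung on, going from electronic energy to enthalpy at B3LYP-D3(BJ)/def2-SVP in the gas phase moves the barrier, counted from the separated molecules, by 0.2 kcal/mol, which counts as about the same. Then comes the entropy term: going from electronic energy to free energy (harmonic, 1 atm) at B3LYP-D3(BJ)/def2-SVP in the gas phase raises the barrier, counted from the separated molecules, by 12.8 kcal/mol. The same saddle point now stands as a 22.8 kcal/mol barrier in free energy (harmonic, 1 atm) above the separated molecules at ωB97M-V/def2-TZVP//B3LYP-D3(BJ)/def2-SVP in the gas phase.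

The soft vibrations can be handled another way. After Grimme, each vibration's entropy is placed between that of a harmonic oscillator and that of a free rotor, closer to the rotor the softer the vibration, while zero-point energy and enthalpy stay harmonic. This treatment yields a 23.3 kcal/mol barrier in free energy (low modes after Grimme, 1 atm) above the separated molecules at ωB97M-V/def2-TZVP//B3LYP-D3(BJ)/def2-SVP in the gas phase. I switch the standard state and get a 21.4 kcal/mol barrier in free energy (low modes after Grimme, 1 M) above the separated molecules at ωB97M-V/def2-TZVP//B3LYP-D3(BJ)/def2-SVP in the gas phase.

Last question: from where do I count? The two partners can form a complex. From that zero I find a 14.6 kcal/mol barrier in electronic energy above the complex of the two partners at ωB97M-V/def2-TZVP//B3LYP-D3(BJ)/def2-SVP in the gas phase. With the Grimme entropies, this zero gives a 15.8 kcal/mol barrier in free energy (low modes after Grimme, 1 atm) above the complex of the two partners at ωB97M-V/def2-TZVP//B3LYP-D3(BJ)/def2-SVP in the gas phase. On the geometry level itself, counted from the complex of the two partners the barrier in electronic energy at B3LYP-D3(BJ)/def2-SVP in the gas phase is 6.3 kcal/mol higher than counted from the separated molecules. The depth of the complex is no sharp number here: in a double-zeta basis close partners borrow each other's basis functions, and that lowers both the complex and the transition state by a few kcal/mol against the separated molecules.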